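Let us put the reactant on the board and read it as drawn: `C[C:7](=O)[C@@H:6](N)[CH2:2]C`. C6 is the stereocentre; it bears the amino group, the acetyl carbon C7 and the methylene carbon C2. C7 carries its oxygen and a methyl group. C2 carries a methyl group and the hydrogen we label H2. The four atoms H2, C2, C6 and C7 are the ones that matter, and at the saddle point they form a ring of four atoms.

Now the fork. Both channels change the same bonds: C7-H2 forms, C2-H2 breaks, C6-C7 breaks, and C6-C2 rises to a double bond. The products are acetaldehyde, `CC=O`, and an enamine. Channel 2, written out as `C[C:7](=O)[C@@H:6](N)[CH2:2]C>>C/[CH:2]=[CH:6]/N.C[CH:7]=O`, gives `C/C=C/N`, with the methyl group and the amino group on opposite sides of the new double bond. Channel 1 gives `C/C=C\N`, with the two groups on the same side. That is the whole distinction as drawn.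

What would one say from the structures alone? The forecaster pictured the substituents on C2 and C6 as nearly coplanar at the saddle point, so that each channel would carry the arrangement of its product enamine. The forecaster reasoned that channel 1 would bring the methyl hydrogens into contact with the nitrogen lone pair and the amino hydrogens, and it reasoned that this contact would be mildly repulsive. Channel 2 was expected to escape that contact. The forecaster judged that the amino group and the methyl on C7 would not tell the two arrangements apart. The forecaster expected that channel 2 would have the lower barrier by a small margin.

Before we look at the saddle points we fix what our measure is: bond orders are Wiberg bond orders in the IAO basis, at B3LYP-D3(BJ)/def2-SVP on the data set's geometries. On where the saddle points sit between the two sides: the transition state is central in both channels. Within the ring of channel 2, C7-H2 is further along than C6-C7 at the transition state of channel 2, and at the transition state of channel 2, C6-C7 is less advanced than C2-H2. We ask the same of channel 1: C7-H2 is further along than C6-C7 at the transition state of channel 1, and at the transition state of channel 1, C2-H2 is further along than C6-C7. Setting the two saddle points side by side, the calculation finds that the two channels are about the same in the mean share of their change in bond order that the three forming and breaking bonds have made, the share of its change in bond order that C7-H2 has made, the share of its change in bond order that C2-H2 has made, the share of its change in bond order that C6-C7 has made and the synchronicity, all at the transition state.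

Now we need energies, and a convention for them: unless something else is named, an energy here is an electronic energy at B3LYP-D3/TZVP in the gas phase, and a barrier is counted from the reactant as the data set optimised it on its own. The energies are the RGD1 data set's own, at B3LYP-D3/TZVP; the set assigned each saddle point to its reaction with a trained classifier and reports no path followed from any of them at a DFT level; bond orders and charges are ours, at B3LYP-D3(BJ)/def2-SVP on the data set's geometries.

On the two product sides, the calculation finds that the reaction energy in electronic energy at B3LYP-D3/TZVP in the gas phase (between the molecules of the two sides, each as the data set optimised it on its own) on channel 1, 22.5 kcal/mol, and that on channel 2, 22.9 kcal/mol, are about the same.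

Which barrier stands where? On that question, the blind forecast that channel 2 would have the lower barrier does not hold: the barrier in electronic energy at B3LYP-D3/TZVP in the gas phase (above the reactant as the data set optimised it on its own) on channel 1, 71.6 kcal/mol, is lower than that on channel 2, 76.2 kcal/mol. For the difference itself, the calculation finds that the barrier in electronic energy at B3LYP-D3/TZVP in the gas phase (above the reactant as the data set optimised it on its own) of channel 2 lies 4.6 kcal/mol above that of channel 1. On the size of the gap: the blind forecast of 1.5 kcal/mol for the gap by which channel 2 would lie below the other, both barriers taken in electronic energy at B3LYP-D3/TZVP in the gas phase (above the reactant as the data set optimised it on its own), came out 6.1 kcal/mol too large.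

One word on what these two barriers allow us to say about the outcome. No winner is named among these channels: the data set holds further channels from this reactant that are not told here.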